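The cyclohexenone ring with its hydroxyl group, the chain of alkenes leading away from it and the aminophenyl ring stay the same on both sides of the step. The molecule is drawn here: `[c:2]1([NH:6][C:7](/[CH:4]=[C:3](C)\C=C\[C@]2(O)C(C)=CC(=O)CC2(C)C)=[O:1])ccc(N)cc1` No bond forms or breaks: this is a turn around the carbon-nitrogen bond in an N-aryl amide. The moving part is C7-N6, the bond between the carbonyl carbon C7, which also carries O1 and C4, and the nitrogen N6, which also carries H6 and the ring carbon C2. A neural network potential named OrbMol v2 yielded energies and geometries.

A blind forecast came first, given the drawing, the kind of step and a note on the starting form, and no number. The forecaster took C7-N6 for an amide bond with partial double character and reasoned that turning it would break the overlap between the electrons on nitrogen and the carbonyl. With H6 on the side of O1 and the aryl group across from the oxygen, the start looked like the less favoured arrangement, raised above the end by the aryl ring pressing against the vinyl fragment at C4. Nitrogen sharing its electrons with the aryl ring, the C3-C4 alkene feeding the carbonyl and the lack of any surroundings to settle a polar ground state all seemed to weaken the amide link, although the para amino group was thought to return a little density to nitrogen. The barrier was therefore placed below that of a simple alkyl amide, and the higher start was taken to shorten the climb further. At the saddle the forecaster pictured nitrogen turning pyramidal, with its electrons pointing away from the carbonyl and perhaps gaining some overlap with the aryl ring. The axis was then judged to stretch toward a nearly single bond between a trigonal carbon and a pyramidal nitrogen.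

The scale is gas-phase electronic energy, from the starting minimum. The computation yields a barrier of 15.5 kcal/mol. The barrier comes from one initial conformer. The guess of 14.0 kcal/mol for the barrier proved 1.5 kcal/mol too low. The end minus the start comes to -0.7 kcal/mol, and the two count as level. OrbMol v2 approximates ωB97M-V/def2-TZVPD.

The bond lengths come next, beginning with the axis. C7-N6 runs from 1.37 Å through 1.45 Å at the saddle point to 1.37 Å. On the axis at the saddle point the forecaster gave 1.44 Å, which is 0.01 Å too short. Two further bonds meet at C7. C7-O1 is 1.21 Å at the saddle point, against 1.22 Å in the first minimum and 1.22 Å in the second minimum, and C7-C4 passes from 1.49 Å through 1.48 Å at the saddle point to 1.49 Å.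

The geometry at N6 involves its three neighbours, C7, C2 and H6. The sum of the three bond angles at N6 is 360° in the first minimum, about 335° in the transition state and 360° in the second minimum. Two torsions then follow the turn, one ending at the hydrogen and one ending at the ring carbon. The torsion O1-C7-N6-H6 passes from about 5° in the first minimum to 65° in the transition structure and to about 175° in the second minimum. At the transition state the torsion angle O1-C7-N6-C2 comes to -59°; it is about -170° in the first minimum and about 0° in the second minimum. The side of O1 is held by H6 in the first minimum and by C2 in the second minimum. At the saddle point both groups on N6 lean toward O1, one on each face of the carbonyl plane.

The motion also reaches the bonds on either side of the axis. C4-C7 turns as well on the way, linking the carbonyl carbon to the alkene. The twist about C4-C7 (zero when flat) goes from about 25° in the first minimum to about 5° in the transition structure and to about 20° in the second minimum. N6-C2 turns as well on the way, carrying the aminophenyl ring with it. Only one of the two ways over the top was computed.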